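Start with the drawn structures. The hydrogen member is `C/[C:9](N)=[CH:5]\[CH:1]=[CH:4]/N`, the methyl member `C/[C:4](N)=[CH:1]/[CH:5]=[C:9](\C)N`. Each is a chain of four reacting carbons, C9, C5, C1 and C4, with an amino group at both ends. C9 carries a methyl group and an amino group in both members. The one change sits on C4, an atom that takes part in the new bond: beside its amino group it holds a hydrogen in one member and a methyl group in the other. The two ends join, C9-C4 forms, and a ring of four atoms closes, giving `C[C@@]1(N)C=C[C@@H]1N` or `CC1(N)C=CC1(C)N`.

From the structures alone, the forecaster pictured the two ends twisting toward each other with their inner groups passing at close range. The forecaster mistakenly reasoned that the inner methyl group on C9 would pass a hydrogen in one member and an amino group in the other, though as drawn the inner group on C4 is the amino group in both. It reasoned that joining two carbons each bearing a methyl and an amino group should cost extra. The forecaster also held that an amino group at a chain end should prefer to turn outward, and that the methyl member would have its C4 amino group held inward by the alkene geometry, missing that the hydrogen member would too. The forecaster expected the hydrogen member to have the easier climb by a clear gap.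

Before any energy, the convention: energies are given in electronic energy at ωB97M-V/def2-TZVP//B3LYP-D3(BJ)/def2-SVP in the gas phase, unless something else is named, and a barrier is counted from the minimum at the reactant end of the path. For the effect of the change the calculation gives a direct answer: the barrier in electronic energy above the minimum at the reactant end of the path at ωB97M-V/def2-TZVP//B3LYP-D3(BJ)/def2-SVP in the gas phase of the methyl member lies 1.3 kcal/mol below that of the hydrogen member. On the order of the two barriers: the blind forecast that the hydrogen member would have the lower barrier does not hold: the barrier in electronic energy above the minimum at the reactant end of the path at ωB97M-V/def2-TZVP//B3LYP-D3(BJ)/def2-SVP in the gas phase for the methyl member, 48.0 kcal/mol, is lower than that for the hydrogen member, 49.3 kcal/mol. On the size of the gap: the blind forecast of 7.0 kcal/mol for the gap by which the hydrogen member would lie below the other, both barriers taken in electronic energy above the minimum at the reactant end of the path at ωB97M-V/def2-TZVP//B3LYP-D3(BJ)/def2-SVP in the gas phase, came out 8.3 kcal/mol too large.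

Now the transition states. C9-C4 is the bond to ask about, with C4 at one end of it. The calculation finds that C9-C4 at the transition state of the hydrogen member, 2.21 Å, and that bond at the transition state of the methyl member, 2.20 Å, are about the same. As for the place along the path, the transition state is central in both members. Where the step ends is the remaining question, and here the calculation finds that the reaction energy in electronic energy between the minima at the two ends of the path at ωB97M-V/def2-TZVP//B3LYP-D3(BJ)/def2-SVP in the gas phase for the hydrogen member, 15.9 kcal/mol, is lower than that for the methyl member, 17.8 kcal/mol.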